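Question: for the addition of `[CH2:8]=[CH:7]C(=O)NC` to `Br[c:1]1[cH:6][cH:4]o[cH:9]1`, how does the computed barrier differ among the levels of theory applied to one set of optimised structures?

Answer. Two bonds have to be made: C4-C8 forms and C9-C7 forms. No bond is broken outright. Within the bromofuran `Br[c:1]1[cH:6][cH:4]o[cH:9]1` the bond C4-C6 drops to a single bond and C1-C9 drops to a single bond, while C6-C1 rises to a double bond. In the amide `CNC(=O)[CH:7]=[CH2:8]` the bond C8-C7 drops to a single bond. C4 and C9 are the two ring carbons next to the furan oxygen, and C1 carries the bromine. C7 carries the methylamide group and C8 is the methylene end of the alkene. The product `CNC(=O)[C@@H:7]1[C@H:9]2O[C@H:4]([CH:6]=[C:1]2Br)[CH2:8]1` is therefore a bicycle in which the oxygen bridges C4 and C9. At the saddle point the reacting atoms C1, C6, C4, C8, C7 and C9 form a ring of six atoms, and its shape is endo, with the amide carbonyl group s-cis to the reacting C8-C7 double bond.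

The saddle point and the minima on both sides of it were optimised at B3LYP-D3(BJ)/def2-SVP in the gas phase. Every further level is a single point on those structures. Two things are open. What does going from the level of the geometries to each of the two further levels do to the barrier? And how high is the barrier at each of the three?

One convention comes in front of the energies: barriers are counted from the separated molecules; unless something else is named they are given in electronic energy, in the gas phase, at B3LYP-D3(BJ)/def2-SVP.

The shifts come next, beginning with the level that keeps the name of the functional. The calculation finds that, in electronic energy in the gas phase, the change from B3LYP-D3(BJ)/def2-SVP to B3LYP/6-31G(d)//B3LYP-D3(BJ)/def2-SVP raises the barrier, counted from the separated molecules, by 9.9 kcal/mol (this shift includes the effect of dropping the dispersion correction). For the remaining level, in electronic energy in the gas phase, the change from B3LYP-D3(BJ)/def2-SVP to M06-2X/6-31G(d)//B3LYP-D3(BJ)/def2-SVP moves the barrier, counted from the separated molecules, by 0.6 kcal/mol, which counts as about the same.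

Now the barriers themselves, in the same order of levels. The geometry's own level yields a barrier in electronic energy above the separated molecules at B3LYP-D3(BJ)/def2-SVP in the gas phase that comes to 13.5 kcal/mol. The single point that comes next has a barrier in electronic energy above the separated molecules at B3LYP/6-31G(d)//B3LYP-D3(BJ)/def2-SVP in the gas phase that comes to 23.4 kcal/mol. The remaining single point comes out with a barrier in electronic energy above the separated molecules at M06-2X/6-31G(d)//B3LYP-D3(BJ)/def2-SVP in the gas phase that comes to 14.1 kcal/mol.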